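In `COC(=O)[C@@H]1[C@@H]([N+](=O)[O-])[C@@H:8]2[N:5]=[N:4][C@H:1]1[CH:6]=[N:3]2>>COC(=O)[C@@H]1[C@@H]([N+](=O)[O-])[CH:8]=[N:3][CH:6]=[CH:1]1.[N:4]#[N:5]` the bonds that have to break are C1-N4 and N5-C8, and none has to form. Take that on nobody's word and count the atoms. C1 and C8 are the two bridgeheads of the bicyclic reactant, and three bridges of two atoms each join them. One bridge is N4 and N5, drawn with a double bond between them. Another is C6 and N3, also drawn with a double bond. The third is a pair of carbons: the one bonded to C1 carries the ester group, and the one bonded to C8 carries the nitro group.

With C1-N4 and N5-C8 cut, N4 and N5 leave as `[N:4]#[N:5]`, and the remainder is `COC(=O)[C@H]1[CH:1]=[CH:6][N:3]=[CH:8][C@@H]1[N+](=O)[O-]`. That remainder holds a six-membered ring with one ring nitrogen. The drawing also moves double bonds around: C1-C6 rises to a double bond, N3-C6 drops to a single bond, and C8-N3 rises to a double bond. N4-N5 is drawn double on the left and triple on the right. The two carbons with the ester and nitro groups keep all their bonds as drawn.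

As drawn, from left to right, this step is a retro-Diels-Alder loss of dinitrogen from the bicyclic adduct of an azine and an alkene.

Heights and distances lie beyond a drawing, and for those the calculation has to speak. The level is B3LYP-D3(BJ)/def2-SVP in the gas phase and the energies are given in electronic energy, unless something else is named; a barrier is counted from the minimum at the reactant end of the path. Bond orders are Wiberg bond orders in the IAO basis.

What do C1-N4 and N5-C8 measure at the opening point on the path? Once 4% of the stretch of the path in which the bonds change lies behind, the electronic energy at B3LYP-D3(BJ)/def2-SVP in the gas phase has come to 2.0 kcal/mol above the minimum at the reactant end of the path; C1-N4 measures 1.61 Å (bond order 0.85), N5-C8 measures 1.59 Å (0.85).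

How high is the saddle between the bicyclic reactant and the two products? The climb comes out as a barrier of 6.8 kcal/mol above the minimum at the reactant end of the path, in electronic energy at B3LYP-D3(BJ)/def2-SVP in the gas phase. Beside it stands a barrier of 10.2 kcal/mol above the minimum at the reactant end of the path, in electronic energy at ωB97M-V/def2-TZVP//B3LYP-D3(BJ)/def2-SVP in the gas phase.

And where on the way does that saddle sit? The transition state lies at 25% of the stretch of the path in which the bonds change.

Does C1-N4 go ahead of N5-C8, or do both move at once? Along the path C1-N4 and N5-C8 change together.

At what place has each of them gone halfway? C1-N4 is half changed at 33% of the stretch of the path in which the bonds change, and N5-C8 is half changed at 35% of that stretch. Along the path the bonds change in one stage.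

C1-N4 and N5-C8 once more, further on: what remains of them? Once 77% of the stretch of the path in which the bonds change lies behind, the electronic energy at B3LYP-D3(BJ)/def2-SVP in the gas phase has come to 15.0 kcal/mol below the minimum at the reactant end of the path; C1-N4 measures 2.37 Å (bond order 0.09), N5-C8 measures 2.29 Å (0.11). The path goes on beyond the point at 77% of that stretch: the energy there is still 19.8 kcal/mol above the minimum at the product end of the path. The calculation gives a reaction energy of -34.8 kcal/mol between the minima at the two ends of the path, in electronic energy at B3LYP-D3(BJ)/def2-SVP in the gas phase.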